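`C[CH:7]1[O:1]N[C:2](=O)[CH:4]1N`

In both members a five-membered ring holds O1, a nitrogen, the carbonyl carbon C2, C4 and C7, and C7 bears a methyl group. The amino member is `CC1ONC(=O)C1N`, and its labelled reaction is `C[CH:7]1[O:1]N[C:2](=O)[CH:4]1N>>C/[CH:7]=[CH:4]/N.O=[C:2]1N[O:1]1`. The methyl member is `C[CH:7]1[O:1]N[C:2](=O)[CH:4]1C`. The one group that varies sits on C4, an amino group in one case and a methyl group in the other. C4 is itself a reacting atom: its bond to C2 breaks, and its bond to C7 rises to a double bond in the alkene that leaves. In the same step C7-O1 breaks and C2-O1 forms, which closes the three-membered ring of `O=[C:2]1N[O:1]1`. The reacting atoms C2, O1, C7 and C4 form a ring of four atoms at the transition state. The varied group is thus directly attached to one end of C4-C2, next to C7, and one atom further from O1. What does the exchange on C4 do to the barrier? Which of the three bonds has moved along the furthest in each member, and what charge does C4 carry at the saddle point? Where does the step end in energy?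

On the convention for energies, unless something else is named, an energy here is an electronic energy at ωB97M-V/def2-TZVP on geometries from B3LYP-D3(BJ)/def2-SVP in the gas phase, and a barrier is counted from the minimum at the reactant end of the path. For the pair, the calculation finds that from the methyl member to the amino member the barrier in electronic energy above the minimum at the reactant end of the path at ωB97M-V/def2-TZVP//B3LYP-D3(BJ)/def2-SVP in the gas phase goes down by 1.7 kcal/mol, from 84.1 kcal/mol to 82.4 kcal/mol.

The transition states come next, and charges are IAO charges and bond orders are Wiberg bond orders in the IAO basis, at B3LYP-D3(BJ)/def2-SVP. The bond that starts at the substituted carbon is C4-C2. In the computed structure, at the transition state of the amino member, C4-C2 is less advanced than C7-O1. Turning to the other two bonds of this member, at the transition state of the amino member, C7-O1 is further along than C2-O1. The same questions go to the other member. There, at the transition state of the methyl member, C7-O1 is further along than C4-C2, and at the transition state of the methyl member, C2-O1 is further along than C4-C2.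

The charge on the substituted carbon is the next point. By the computed charges, the charge on C4 at the transition state of the amino member, -0.06 e, is more positive than that at the transition state of the methyl member, -0.17 e. Its neighbour across the breaking bond is the carbonyl carbon: the optimised saddle points show C2 with a charge of 0.51 e at the transition state of the amino member and C2 with a charge of 0.53 e at the transition state of the methyl member. For the remaining descriptors, the two members are about the same in the mean share of their change in bond order that the three forming and breaking bonds have made, the charge on C7, the charge on O1 and the synchronicity, all at the transition state.

The products differ in the alkene alone, `C/C=C/N` against `C/C=C/C`. As to where the step ends, the reaction energy in electronic energy between the minima at the two ends of the path at ωB97M-V/def2-TZVP//B3LYP-D3(BJ)/def2-SVP in the gas phase for the amino member, 42.3 kcal/mol, is lower than that for the methyl member, 46.6 kcal/mol.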